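How high is the barrier of the step `OC/[CH:8]=[CH:6]/[CH:3]=[CH:7]/CCCC[CH:4]=[CH2:9]>>OC[C@H:8]1[CH2:9][C@H:4]2CCCC[C@H:7]2[CH:3]=[CH:6]1` at each of several levels of theory, all applied to the same optimised structures?

Two bonds have to be made, C7-C4 and C8-C9. The other changes concern double bonds. C7-C3, C6-C8 and C4-C9 each drop to a single bond, and C3-C6 rises to a double bond. The reactant is an open chain. C8 bears the hydroxymethyl group, four methylene groups link C7 to C4, and C9 is the methylene end of the chain. The product as drawn has two six-membered rings that share one bond, and one carbon-carbon double bond remains in it. As drawn, from left to right, this step is an intramolecular Diels-Alder reaction.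

The saddle point and the minima on both sides were optimised at B3LYP-D3(BJ)/def2-SVP. Every other level in this answer is a single point on those structures. Three questions are open. What does going to each of the other levels do to the barrier? How high is the barrier at each level? And what reaction energy does each level give? For the energies, unless something else is named, barriers are counted from the reactant at its lowest located minimum and given in electronic energy, in the gas phase, at B3LYP-D3(BJ)/def2-SVP.

The shifts come before the barriers themselves. One single-point level shares its basis set with the geometry's own level, and it opens the list. With B3LYP-D3(BJ)/def2-SVP as the reference, B3LYP/def2-SVP//B3LYP-D3(BJ)/def2-SVP gives a barrier, counted from the reactant at its lowest located minimum, that is 9.5 kcal/mol higher, in electronic energy in the gas phase. The remaining three levels each bring a change of both functional and basis set. With B3LYP-D3(BJ)/def2-SVP as the reference, M06-2X/6-311+G(d,p)//B3LYP-D3(BJ)/def2-SVP gives a barrier, counted from the reactant at its lowest located minimum, that is 2.9 kcal/mol higher, in electronic energy in the gas phase. With B3LYP-D3(BJ)/def2-SVP as the reference, PBE0-D3(BJ)/def2-TZVP//B3LYP-D3(BJ)/def2-SVP moves the barrier, counted from the reactant at its lowest located minimum, by no more than 0.5 kcal/mol, in electronic energy in the gas phase: the two values count as about the same. With B3LYP-D3(BJ)/def2-SVP as the reference, ωB97M-V/def2-TZVP//B3LYP-D3(BJ)/def2-SVP gives a barrier, counted from the reactant at its lowest located minimum, that is 5.1 kcal/mol higher, in electronic energy in the gas phase.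

Now the barriers, in the same order of levels, with the reference level at the head. The calculation assigns the step a barrier that comes to 20.0 kcal/mol in electronic energy above the reactant at its lowest located minimum at B3LYP-D3(BJ)/def2-SVP in the gas phase. The single point with the shared basis set yields a barrier that comes to 29.5 kcal/mol in electronic energy above the reactant at its lowest located minimum at B3LYP/def2-SVP//B3LYP-D3(BJ)/def2-SVP in the gas phase. Next in the list stands a barrier that comes to 22.9 kcal/mol in electronic energy above the reactant at its lowest located minimum at M06-2X/6-311+G(d,p)//B3LYP-D3(BJ)/def2-SVP in the gas phase. The step then shows a barrier that comes to 20.5 kcal/mol in electronic energy above the reactant at its lowest located minimum at PBE0-D3(BJ)/def2-TZVP//B3LYP-D3(BJ)/def2-SVP in the gas phase. The list closes with a barrier that comes to 25.1 kcal/mol in electronic energy above the reactant at its lowest located minimum at ωB97M-V/def2-TZVP//B3LYP-D3(BJ)/def2-SVP in the gas phase.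

The third question concerns the two ends of the path, the open chain and the two fused rings. At the reference level, the computed step has a reaction energy of -40.0 kcal/mol in electronic energy between the reactant and the product, each at its lowest located minimum at B3LYP-D3(BJ)/def2-SVP in the gas phase. The first single point yields a reaction energy of -31.8 kcal/mol in electronic energy between the reactant and the product, each at its lowest located minimum at B3LYP/def2-SVP//B3LYP-D3(BJ)/def2-SVP in the gas phase. Next stands a reaction energy of -41.8 kcal/mol in electronic energy between the reactant and the product, each at its lowest located minimum at M06-2X/6-311+G(d,p)//B3LYP-D3(BJ)/def2-SVP in the gas phase. The step then shows a reaction energy of -44.0 kcal/mol in electronic energy between the reactant and the product, each at its lowest located minimum at PBE0-D3(BJ)/def2-TZVP//B3LYP-D3(BJ)/def2-SVP in the gas phase. The list closes with a reaction energy of -42.3 kcal/mol in electronic energy between the reactant and the product, each at its lowest located minimum at ωB97M-V/def2-TZVP//B3LYP-D3(BJ)/def2-SVP in the gas phase.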